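My ring carries an ester group that can shift to a neighbouring carbon: where can it go, and how do the routes compare?

Both routes begin at one structure, `CO[C:3](=O)[C@@:8]1(C)[CH:2]=[CH:7][CH:1]=[C:9]1C1CC1`. Read the five-membered ring by its labels: C8, C2, C7, C1, C9, and back to C8. C8 holds the methyl group and the ester group, whose carbonyl carbon is C3. C9 holds the cyclopropyl group. C2 and C7 share a double bond, and C1 and C9 share the other one. Both routes break C3-C8, and C3 keeps its carbonyl oxygen and its methoxy group throughout. C8 has two ring neighbours, C2 and C9, and the routes differ in which of them receives C3.

One route is the shift onto the substituted carbon: `CO[C:3](=O)[C@@:8]1(C)[CH:2]=[CH:7][CH:1]=[C:9]1C1CC1>>CO[C:3](=O)[C@@:9]1(C2CC2)[C:8](C)=[CH:2][CH:7]=[CH:1]1`. Here C3-C9 forms and C3-C8 breaks. C9 then carries both the cyclopropyl group and the ester group, and C8 keeps the methyl group. In the ring, C8-C2 rises to a double bond and C1-C7 rises to a double bond, while C9-C1 drops to a single bond and C7-C2 drops to a single bond.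

The other route is the shift away from the group: `CO[C:3](=O)[C@@:8]1(C)[CH:2]=[CH:7][CH:1]=[C:9]1C1CC1>>CO[C:3](=O)[C@@H:2]1[C:8](C)=[C:9](C2CC2)[CH:1]=[CH:7]1`. There C3-C2 forms and C3-C8 breaks. C2, a ring carbon with a hydrogen and no group, takes the ester group, and C9 keeps the cyclopropyl group. In this ring, C8-C9 rises to a double bond and C7-C1 rises to a double bond, while C2-C7 drops to a single bond and C1-C9 drops to a single bond.

One term needs fixing before we go on: by bond order is meant the Wiberg bond order in the IAO basis, at B3LYP-D3(BJ)/def2-SVP. Two questions are then open. How far have the moving bonds come at each transition state? And how high is each barrier?

Follow the shift onto the substituted carbon up to its transition state. The optimised structure has C3-C9 at 1.93 Å and C3-C8 at 1.93 Å at the transition state of the shift onto the substituted carbon path, with a synchronicity of 0.87 at the transition state of the shift onto the substituted carbon path. On average the two forming and breaking bonds stand at 50% of their change in bond order at the transition state of the shift onto the substituted carbon path.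

Now turn to the shift away from the group. Its transition state has C3-C2 at 1.83 Å and C3-C8 at 1.85 Å at the transition state of the shift away from the group path, with a synchronicity of 0.98 at the transition state of the shift away from the group path. On average the two forming and breaking bonds stand at 50% of their change in bond order at the transition state of the shift away from the group path, and at the transition state of the shift away from the group path, C3-C8 and C3-C2 are about equally far along. Placing each structure along its own route, the transition state is central in both paths.

Now to the energies. Unless something else is named, an energy here is an electronic energy at ωB97M-V/def2-TZVP on geometries from B3LYP-D3(BJ)/def2-SVP in the gas phase and a barrier is counted from the reactant at its lowest located minimum. From the shift away from the group path to the shift onto the substituted carbon path the barrier in electronic energy above the reactant at its lowest located minimum at ωB97M-V/def2-TZVP//B3LYP-D3(BJ)/def2-SVP in the gas phase goes up by 2.2 kcal/mol, from 31.4 kcal/mol to 33.6 kcal/mol. Between the two routes, the shift away from the group path is favoured over the shift onto the substituted carbon path, of the paths computed. A second set of barriers stands beside these: the barrier in electronic energy above the reactant at its lowest located minimum at B3LYP-D3(BJ)/def2-SVP in the gas phase on the shift away from the group path, 29.4 kcal/mol, is lower than that on the shift onto the substituted carbon path, 31.4 kcal/mol. Each route also ends at its own product, `COC(=O)[C@]1(C2CC2)C=CC=C1C` for the shift onto the substituted carbon and `COC(=O)[C@H]1C=CC(C2CC2)=C1C` for the shift away from the group, and the reaction energy in electronic energy between the reactant and the product, each at its lowest located minimum at ωB97M-V/def2-TZVP//B3LYP-D3(BJ)/def2-SVP in the gas phase on the shift away from the group path, -1.0 kcal/mol, is lower than that on the shift onto the substituted carbon path, 1.3 kcal/mol.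

What sets the two transition states apart? Begin with how evenly the forming and breaking bonds move: the synchronicity at the transition state of the shift onto the substituted carbon path, 0.87, is smaller than that at the transition state of the shift away from the group path, 0.98. Next comes their mean progress: the mean share of their change in bond order that the two forming and breaking bonds have made at the transition state of the shift away from the group path, 50%, and that at the transition state of the shift onto the substituted carbon path, 50%, are about the same. Last, look at the one bond that both routes break: C3-C8 at the transition state of the shift away from the group path, 1.85 Å, is shorter than that bond at the transition state of the shift onto the substituted carbon path, 1.93 Å.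

Does the C3-C8 distance at the transition state go along with the barrier in this pair?

In this pair the lower barrier in electronic energy above the reactant at its lowest located minimum at ωB97M-V/def2-TZVP//B3LYP-D3(BJ)/def2-SVP in the gas phase goes with the shorter C3-C8 distance at the transition state.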